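Look with me at the drawing, and read off which groups sit on or next to the reacting atoms: `O=C[C:1]([CH:4]=[C:7]=[O:9])=[O:5].C1C[C:3](=[O:2])C1>>O=C[C:1]1=[CH:4][C:7](=[O:9])[O:2][C:3]2(CCC2)[O:5]1`. The step drawn here, read from left to right, is a [4+2] cycloaddition of an alpha-oxoketene with a carbonyl compound to a 1,3-dioxin-4-one.

What do you have on the left? The open-chain molecule, `[O:9]=[C:7]=[CH:4][C:1](=[O:5])C=O`, has its ketene carbon at C7, doubly bonded to O9 and to C4, and C4 carries one hydrogen. Next to C4 stands C1, a ketone carbon doubly bonded to O5, and C1 also bears a formyl group. The other molecule, `[O:2]=[C:3]1CCC1`, is cyclobutanone: its carbonyl carbon C3, doubly bonded to O2, belongs to a four-membered ring.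

And what do you have on the right? You have one molecule, `O=C[C:1]1=[CH:4][C:7](=[O:9])[O:2][C:3]2(CCC2)[O:5]1`, with a six-membered ring made of C1, C4, C7, O2, C3 and O5. Which bonds are new? Two bonds form, O5-C3 and C7-O2. Which bonds are gone? As drawn, none breaks. C1-O5 drops to a single bond, C4-C7 drops to a single bond, and C3-O2 drops to a single bond, while C1-C4 rises to a double bond. What has become of C3 and C7? C3 now carries both O2 and O5 and is the spiro atom shared by the new ring and the four-membered ring. C7, with O9 and O2, is now the carbon of an ester group.

Energies, geometries and harmonic frequencies alike come from B3LYP-D3(BJ)/def2-SVP, gas phase; in this class two molecules become one; a reaction energy here is the product side's energy less the reactant side's, taken between the separate, relaxed molecules of the two sides. This step's reaction energy: -27.1 kcal/mol in electronic energy, -22.1 kcal/mol with zero-point energy; the correction is +5.0 kcal/mol. Every vibration keeps some energy even at absolute zero, its zero-point energy; two molecules end as one, so free motion has turned into further vibrations, and the product side holds more zero-point energy. Over 22,029 computed steps of every class in which two molecules become one (up to 28 non-hydrogen atoms), the median correction is +4.5 kcal/mol, four in five from +3.4 kcal/mol to +5.6 kcal/mol; for a step whose class is not counted, that gives: electronic reaction energy plus 4.5 kcal/mol, margin 1.1 kcal/mol. That margin comes from the classes counted, most of them cycloadditions, and holds less often outside them. In this one class 473 steps are counted: median correction +5.1 kcal/mol, four fifths of them between +4.4 kcal/mol and +6.4 kcal/mol; the step told here stands inside that range. To estimate the reaction energy with zero-point energy of a further step of this class, add 5.1 kcal/mol to its electronic reaction energy and allow 1.3 kcal/mol, as far as that range reaches from the median; both margins are on the correction between the two kinds of energy, neither on the level's own error. On this step, by the count of molecules alone, -27.1 kcal/mol plus 4.5 kcal/mol gives -22.6 kcal/mol, 0.5 kcal/mol from the computed -22.1 kcal/mol: inside the count's margin of 1.1 kcal/mol. The class's rule, worked likewise: -27.1 kcal/mol plus 5.1 kcal/mol gives -22.0 kcal/mol, 0.1 kcal/mol from the computed -22.1 kcal/mol, inside the class's margin of 1.3 kcal/mol; here the class's rule comes nearer.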